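Which ring of atoms carries the bond changes in this reaction, `Brc1ccc(/[CH:1]=[CH:7]\[O:9][CH2:3][C:8]#[CH:6])cc1>>Brc1ccc([C@@H:1]([CH:6]=[C:8]=[CH2:3])[CH:7]=[O:9])cc1`?

Six reacting atoms make up that ring at the saddle point: read in order, they are C1, C7, O9, C3, C8 and C6, with the closing link running from C6 back to C1. As drawn, from left to right, this step is a propargyl Claisen-type [3,3]-sigmatropic rearrangement to an allene.

Take the reactant arm by arm. It is an ether with O9 at its centre. On one side O9 is bonded to C7, a vinyl carbon that carries one hydrogen and is joined by a double bond to C1. C1 carries one hydrogen and the para-bromophenyl group, and as drawn that group and O9 stand cis across the C1-C7 double bond. On the other side O9 is bonded to C3, a methylene carbon. C3 is joined to C8, and C8 is joined by a triple bond to C6, the alkyne end, which carries one hydrogen. C1 and C6 share no bond in the reactant; they stand at the two ends of the chain C1, C7, O9, C3, C8, C6.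

Six bonds change. One forms: C1-C6, a new carbon-carbon bond. One breaks: O9-C3, and with it the ether is lost. The other four change their order: C7-O9 rises to a double bond, C3-C8 rises to a double bond, C1-C7 drops to a single bond, and C8-C6 drops from a triple to a double bond. The carbon-bromine bond and the benzene ring stand as drawn on both sides.

What is new in the product is an aldehyde at C7, an allene running C6, C8, C3 and ending in a methylene at C3, and a stereocentre at C1, which now bears hydrogen, the para-bromophenyl group, C7 and C6.

In this class one molecule passes through the saddle point; level, geometries and harmonic frequencies: B3LYP-D3(BJ)/def2-SVP; an ideal gas, 298.15 K, 1 atm; barriers count from the reactant at its lowest located minimum. The Gibbs free energy of activation is the electronic barrier plus the changes in zero-point energy and thermal enthalpy, plus the entropy term, which is minus the temperature times the change in entropy. This reaction's barrier: 27.7 kcal/mol in electronic energy, 28.1 kcal/mol in free energy; the correction is +0.4 kcal/mol. One molecule keeps its translation and nearly all its rotation: the entropy term alone comes to +2.7 kcal/mol. Over 177 counted reactions of the class: a median of -0.6 kcal/mol, -1.4 kcal/mol to +0.5 kcal/mol for four in five; here it lies inside that range. What to try on a further reaction of the class: take off 0.6 kcal/mol, allow a margin of 1.1 kcal/mol; at least four cases in five stayed inside that. 27.7 kcal/mol less 0.6 kcal/mol leaves 27.1 kcal/mol; computed: 28.1 kcal/mol; the gap, 1.0 kcal/mol, lies inside the margin.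

How often such an estimate holds was counted on some computed cases of the class; for further cases it may hold less often.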